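The forecaster saw the drawn structures, the bonds that change, the level and the medium, and it saw no number of the calculation. The step as drawn is `O=[C:9]=[CH2:4].CC(C(C)C)=[C:3]=[O:8]>>C/C(C(C)C)=[C:3]1\[CH2:4][C:9](=O)[O:8]1`. The step drawn here, read from left to right, is a [2+2] cycloaddition of two ketenes to a 4-alkylidene beta-lactone (the diketene type). Partner A is `[CH2:4]=[C:9]=O`, which bears C4 and C9, and partner B is `CC(=[C:3]=[O:8])C(C)C`, which bears C3 and O8. Partner A carries a methylene end, C4, bonded to the carbonyl carbon C9. Partner B has O8 on its central carbon C3, and the next carbon along bears a methyl group and an isopropyl group. Two bonds form, C4-C3 and C9-O8. C4-C9 drops to a single bond, and C3-O8 drops to a single bond as well. The product as drawn holds a four-membered ring, and its exocyclic double bond keeps the methyl and isopropyl groups outside that ring.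

The forecaster reasoned that C4 was the nucleophilic end of its cumulene. It reasoned that C3 was strongly electrophilic, and that C4-C3 would therefore form first. The forecaster thought that O8 would then swing onto C9, and that this closure would lag. From this the forecaster pictured C4-C3 as the shorter of the two contacts at the saddle point and C9-O8 as the longer. The forecaster argued that the methyl and isopropyl groups would lift the barrier somewhat above that of the simplest ketene pairing. It argued that the loss of cumulene conjugation would add to the cost, and that the orthogonal geometry needed by the two pi systems would add to it as well. The forecaster concluded that C4-C3 near its final length and C9-O8 still far from its own would make the transition state central overall.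

The calculation takes over at this point. The search for the crest of the path ends at a structure with a single imaginary frequency of 257i cm-1. The path has a single stage. For the energies below, unless something else is named, an energy here is an electronic energy at ωB97M-V/def2-TZVP on geometries from B3LYP-D3(BJ)/def2-SVP in the gas phase, and a barrier is counted from the separated molecules. Frontier orbitals come first. Of the two orbital pairings across the partners, the gap from the HOMO of partner B to the LUMO of partner A at B3LYP-D3(BJ)/def2-SVP, 4.8 eV, is smaller than the gap from the HOMO of partner A to the LUMO of partner B at B3LYP-D3(BJ)/def2-SVP, 6.0 eV. Across the whole step the calculation has a -30.6 kcal/mol reaction energy in electronic energy between the separate, relaxed molecules of the two sides at ωB97M-V/def2-TZVP//B3LYP-D3(BJ)/def2-SVP in the gas phase.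

The height of the crest can be split into what each partner pays for its shape and what the two gain from each other. The 10.5 kcal/mol of electronic energy to distort partner A, the 32.2 kcal/mol of electronic energy to distort partner B and the electronic interaction energy of -21.3 kcal/mol between them add up to the barrier of 21.4 kcal/mol in electronic energy above the separated molecules at B3LYP-D3(BJ)/def2-SVP in the gas phase. Between the two partners, the electronic distortion energy of partner B at B3LYP-D3(BJ)/def2-SVP in the gas phase, 32.2 kcal/mol, is larger than that of partner A, 10.5 kcal/mol. How high is the crest, then? With the saddle point and the minima on both sides kept as optimised at B3LYP-D3(BJ)/def2-SVP, the barrier in electronic energy above the separated molecules in the gas phase comes to 21.4 kcal/mol at B3LYP-D3(BJ)/def2-SVP, 24.7 kcal/mol at B3LYP/6-31G(d), 19.7 kcal/mol at B3LYP-D3(BJ)/6-31G(d), 19.0 kcal/mol at PBE0-D3(BJ)/def2-TZVP and 23.8 kcal/mol at ωB97M-V/def2-TZVP. The blind forecast of 28.0 kcal/mol for the barrier in electronic energy above the separated molecules at ωB97M-V/def2-TZVP//B3LYP-D3(BJ)/def2-SVP in the gas phase came out 4.2 kcal/mol too high.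

The geometry comes next, one forming bond at a time. At the carbon end of the new ring, the optimised structure has C4-C3 measuring 1.64 Å at the transition state. The forecast of 1.85 Å for C4-C3 came out 0.21 Å too long. On the oxygen side, the same structure has C9-O8 measuring 2.46 Å. The forecast of 2.15 Å for C9-O8 came out 0.31 Å too short. The finished ring has C4-C3 measuring 1.51 Å at the product end of the path and C9-O8 measuring 1.39 Å.

How far has each bond come? Bond orders are Wiberg bond orders in the IAO basis and charges are IAO charges, at B3LYP-D3(BJ)/def2-SVP. The two new contacts carry C4-C3 with a bond order of 0.72 at the transition state and C9-O8 with a bond order of 0.15. The other two ring bonds carry C4-C9 with a bond order of 1.21 and C3-O8 with a bond order of 1.44. C4-C3 has made 72% of its change in bond order, and C9-O8 has made 14% of its change in bond order. Along the path C4-C3 changes before C9-O8. In the motion across the crest, C4-C3 makes up 18% of the stretching of the two forming bonds in the imaginary mode, and C9-O8 makes up 82% of the stretching of the two forming bonds in the imaginary mode. The two forming bonds have made 43% of their change in bond order on average at the transition state, and the structure has a synchronicity of 0.33 at the transition state. The blind forecast that the transition state would be central holds: the transition state is central.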